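I look at the drawing first: `CC(=O)[C:8]#[N+:4][O-:9].CC(C)[C:3]#[C:6]C>>CC(=O)[c:8]1[n:4][o:9][c:6](C)[c:3]1C(C)C`. C8 carries an acetyl group and is bonded to N4, and N4 is bonded to O9. C3 carries an isopropyl group. C6 carries a methyl group. C3 and C6 are the two ends of the triple bond. Two bonds must form: C8-C3 and O9-C6. The product is a ring of five atoms. The step drawn here, read from left to right, is a 1,3-dipolar cycloaddition of a nitrile oxide to an alkyne.

Before any number I ask what one would expect from these structures. The forecaster reasoned that the acetyl group on C8 would draw electron density from the dipole and lower its frontier orbitals, and that this would help. The forecaster argued that an internal alkyne should be less reactive than a terminal one, since both of its ends would be shielded. The forecaster judged that the isopropyl group on C3 and the acetyl group on C8 would meet across the forming bond, and that this meeting should raise the barrier somewhat. The forecaster expected the step to be strongly downhill, since two pi bonds would become two sigma bonds and a new heterocycle would be gained. The forecaster thought that the alkyl and acetyl groups would not change this much.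

Now I need an energy. Here is my convention: what follows is electronic energy at ωB97M-V/def2-TZVP on geometries from B3LYP-D3(BJ)/def2-SVP in the gas phase wherever nothing else is named, with each barrier counted from the complex of the two partners. I start with the bare climb to the saddle point, and the calculation finds a 17.7 kcal/mol barrier in electronic energy above the complex of the two partners at ωB97M-V/def2-TZVP//B3LYP-D3(BJ)/def2-SVP in the gas phase. The blind forecast of 15.0 kcal/mol for the barrier in electronic energy above the complex of the two partners at ωB97M-V/def2-TZVP//B3LYP-D3(BJ)/def2-SVP in the gas phase was 2.7 kcal/mol too low.

That is one number for this saddle point, and I keep going through the others. I bring in zero-point energy and get a 17.8 kcal/mol barrier in electronic energy with zero-point energy above the complex of the two partners at ωB97M-V/def2-TZVP//B3LYP-D3(BJ)/def2-SVP in the gas phase. Going from electronic energy to electronic energy with zero-point energy at B3LYP-D3(BJ)/def2-SVP in the gas phase moves the barrier, counted from the complex of the two partners, by 0.1 kcal/mol, which counts as about the same. Enthalpy comes next, with a 16.6 kcal/mol barrier in enthalpy above the complex of the two partners at ωB97M-V/def2-TZVP//B3LYP-D3(BJ)/def2-SVP in the gas phase.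

The free energy of activation is the gap in Gibbs energy between the saddle point and the starting minimum, and it is the quantity that enters the rate constant. For this step I write down a 22.2 kcal/mol barrier in free energy (harmonic, 1 atm) above the complex of the two partners at ωB97M-V/def2-TZVP//B3LYP-D3(BJ)/def2-SVP in the gas phase. Going from electronic energy to free energy (harmonic, 1 atm) at B3LYP-D3(BJ)/def2-SVP in the gas phase raises the barrier, counted from the complex of the two partners, by 4.5 kcal/mol.

I turn to the low modes now, and I have a 20.0 kcal/mol barrier in free energy (low modes after Grimme, 1 atm) above the complex of the two partners at ωB97M-V/def2-TZVP//B3LYP-D3(BJ)/def2-SVP in the gas phase. Going from electronic energy to free energy (low modes after Grimme, 1 atm) at B3LYP-D3(BJ)/def2-SVP in the gas phase raises the barrier, counted from the complex of the two partners, by 2.3 kcal/mol.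

The standard state is my final switch. With the harmonic treatment I note a 22.2 kcal/mol barrier in free energy (harmonic, 1 M) above the complex of the two partners at ωB97M-V/def2-TZVP//B3LYP-D3(BJ)/def2-SVP in the gas phase. With the Grimme treatment I note a 20.0 kcal/mol barrier in free energy (low modes after Grimme, 1 M) above the complex of the two partners at ωB97M-V/def2-TZVP//B3LYP-D3(BJ)/def2-SVP in the gas phase.

Now the end of the path. I first read a -76.5 kcal/mol reaction energy in electronic energy between the minima at the two ends of the path at B3LYP-D3(BJ)/def2-SVP in the gas phase. The calculation then has a -82.2 kcal/mol reaction energy in electronic energy between the minima at the two ends of the path at ωB97M-V/def2-TZVP//B3LYP-D3(BJ)/def2-SVP in the gas phase. The blind forecast of -70.0 kcal/mol for the reaction energy in electronic energy between the minima at the two ends of the path at ωB97M-V/def2-TZVP//B3LYP-D3(BJ)/def2-SVP in the gas phase was 12.2 kcal/mol too high.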